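Student: When the nitrile oxide adds to the acetyl quinone, what happens to the two new bonds along the way, and how high is the climb?

Tutor: Let us begin with what the drawings show. The one partner is `C[C:4]#[N+:9][O-:8]`. Its carbon C4 carries a methyl group and is triply bonded to N9, which bears the positive formal charge; O8, at the other end, bears the negative one. The other partner is `CC(=O)[C:3]1=[CH:2]C(=O)C=CC1=O`, a ring of six carbons with two ring carbonyl groups and two ring double bonds. C3 and C2 are the two ends of one of these double bonds. C3 carries the acetyl group and stands next to one ring carbonyl; C2 carries a hydrogen and stands next to the other ring carbonyl.

Now compare with the product, `CC(=O)[C@:3]12C(=O)C=CC(=O)[C@H:2]1[O:8][N:9]=[C:4]2C`. C4-C3 forms, and O8-C2 forms. C4-N9 drops to a double bond, and C3-C2 drops to a single bond. The atoms C4, N9, O8, C2 and C3 end up as a new ring fused to the old one, and at the transition state the reacting atoms form a ring of five atoms, with a conjugated carbonyl group turned s-cis to the reacting C3-C2 double bond.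

That leaves open questions. Where do the atoms stand at the start of the stretch in which the bonds change? Where on that stretch is the top? Do the carbon-carbon bond and the carbon-oxygen bond change one after the other or side by side? How high is the barrier?

Two conventions are needed for the walk. On energies, the level is B3LYP-D3(BJ)/def2-SVP in the gas phase and the energies are given in electronic energy, unless something else is named; a barrier is counted from the complex of the two partners. On bonding, bond orders are Wiberg bond orders in the IAO basis.

Start at the reactant end and look at the two gaps that are to close, the one from the methyl-bearing carbon to the acetyl-bearing carbon and the one from the oxide oxygen to the ring carbon with the hydrogen. In the calculation, at 1% of the stretch of the path in which the bonds change the electronic energy at B3LYP-D3(BJ)/def2-SVP in the gas phase is 3.9 kcal/mol above the complex of the two partners, with C4-C3 at 2.70 Å (bond order 0.04), O8-C2 at 2.46 Å (0.08).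

The next thing to ask is where the top of the path is. According to the computed path, the transition state lies at 44% of the stretch of the path in which the bonds change. Its height comes out as a barrier of 12.5 kcal/mol in electronic energy above the complex of the two partners at B3LYP-D3(BJ)/def2-SVP in the gas phase. An energy on the same geometries at the second level gives a barrier of 14.1 kcal/mol in electronic energy above the complex of the two partners at ωB97M-V/def2-TZVP//B3LYP-D3(BJ)/def2-SVP in the gas phase.

Now go past the top toward the product end and look at the same two contacts again, lengths and bond orders side by side, and at the sign of the energy. There, at 77% of the stretch of the path in which the bonds change the electronic energy at B3LYP-D3(BJ)/def2-SVP in the gas phase is 1.4 kcal/mol below the complex of the two partners, with C4-C3 at 1.81 Å (bond order 0.71), O8-C2 at 1.78 Å (0.68).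

What remains is your question on the sequence of the two new bonds. Here the calculation is plain: along the path O8-C2 and C4-C3 change together.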